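`C[c:5]1[n:9][n:1][cH:11][n:4][n:2]1.C/[CH:6]=[CH:8]/C>>C[C@@:5]12[N:9]=[N:1][C@@H:11]([N:4]=[N:2]1)[C@@H:8](C)[C@@H:6]2C`

`C[c:5]1[n:9][n:1][cH:11][n:4][n:2]1.C/[CH:8]=[CH:6]/CO>>C[C@@:5]12[N:9]=[N:1][C@@H:11]([N:4]=[N:2]1)[C@@H:8](C)[C@@H:6]2CO`

One class holds both reactions shown: taken from left to right as drawn, either one is a Diels-Alder reaction of an azine with an alkene or allene.

The methyl member and the hydroxymethyl member share one left-hand molecule, a six-membered ring of four nitrogen atoms and two carbon atoms, with a methyl group on one carbon and a hydrogen on the other. In the labels, the ring runs C5, N9, N1, C11, N4, N2, and the methyl group stands on C5. Beside this ring on the left-hand side stands an open-chain alkene with the double bond C6-C8, and C8 carries a methyl group in both members. The right-hand side of each reaction is a single bicyclic molecule with C5 and C11 as bridgeheads, linked by three two-atom bridges: N9-N1, N2-N4 and C6-C8. Its new bonds are C5-C6 and C11-C8. No bond is cut outright. C6-C8 drops to a single bond, as do C5-N2, C5-N9, N4-C11 and N1-C11, while N2-N4 and N9-N1 each rise to a double bond. The changed group stands on C6: the methyl member has a methyl group there, the hydroxymethyl member a hydroxymethyl group. On the left-hand side C6 is an alkene carbon; on the right-hand side it is a bridge atom next to bridgehead C5. On both sides the group is bonded directly to C6, an atom whose bonds change, and in the hydroxymethyl member one carbon separates its oxygen from C6.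

Lower means further towards the negative; at 1.0 kcal/mol or less apart, two reaction energies are too close to call; the level B3LYP-D3(BJ)/def2-SVP and the gas phase are common to the four reaction energies; the same structures, optimised at B3LYP-D3(BJ)/def2-SVP, are used for both kinds of energy, and the harmonic frequencies come from that level; both reaction energies are defined alike: the difference between the separate, relaxed molecules of the two sides, with the left-hand side subtracted; a molecule's zero-point-corrected energy takes in, beside the electronic energy, the energy that its harmonic vibrations keep at absolute zero.

The methyl member has a reaction energy of -21.5 kcal/mol in electronic energy, the hydroxymethyl member one of -24.9 kcal/mol; the difference comes to 3.4 kcal/mol, and the lower value belongs to the hydroxymethyl member.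

Taken in the zero-point-corrected energy, the reaction energy is -16.6 kcal/mol in the methyl member's case and -20.0 kcal/mol in the hydroxymethyl member's: a difference of 3.4 kcal/mol, and the hydroxymethyl member lies lower.

The difference, the hydroxymethyl member's reaction energy less the methyl member's, is itself a reaction energy: that of a formal exchange, the hydroxymethyl member's reaction run forwards and the methyl member's run backwards.

The methyl member's reaction energy shifts by +4.9 kcal/mol between electronic energy and the zero-point-corrected energy; the hydroxymethyl member's shifts by +4.9 kcal/mol; the difference is -3.4 kcal/mol both times: unchanged to the tenth.

In this class, where 319 pairs of 277 reactions are counted, by size, reaction energies shift by 4.3 kcal/mol in the median and differences change by 0.3 kcal/mol; eight in ten differences change by no more than 0.6 kcal/mol; ranking is possible in electronic energy for 233 pairs: in the zero-point-corrected energy the ranking comes out the same in 214, opposite in none, too close to call in 19; the pairs counted for the class include this pair.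

If a pair is a new one of this class, the difference in electronic energy serves as the estimate in the zero-point-corrected energy, to within 0.6 kcal/mol eight times out of ten; in 214 of the 233 ranked pairs the lower member stays the same; for a single reaction energy the median shift is 4.3 kcal/mol: at least twice a difference's 0.3 kcal/mol; agreement between the two settings is counted; the accuracy of the harmonic treatment is a separate matter.

The rule holds exactly here: the difference is the same to the tenth at both settings; the hydroxymethyl member stays the lower member, in electronic energy and in the zero-point-corrected energy.

How often such an estimate holds was counted on some computed cases of the class; for further cases it may hold less often.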